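`COC(OC)[C:9]1=[CH:1][C@H:7](C)[S:2](=O)(=O)[CH2:3]1>>COC(OC)[C:9](/[CH:1]=[CH:7]/C)=[CH2:3].O=[S:2]=O`

`CC(=O)OC[C:9]1=[CH:1][C@H:7](C)[S:2](=O)(=O)[CH2:3]1>>CC(=O)OC[C:9](/[CH:1]=[CH:7]/C)=[CH2:3].O=[S:2]=O`

Read from left to right, both reactions drawn here are of one class: each is a cheletropic loss of sulfur dioxide from a 3-sulfolene to a diene.

A single group separates the two structures: the dimethoxymethyl member carries on C9 a carbon with two methoxy groups, and the acetoxymethyl member carries there a methylene whose oxygen is part of an acetate ester. Each reactant is a five-membered cyclic sulfone with a ring alkene and a methyl substituent on the stereocentre next to sulfur. In the ring, S2 bears two oxygens and is bonded to C3 and C7, and C9 is double-bonded to C1. In both reactions C7-S2 and C3-S2 break, and no bond forms between atoms that were unbonded. C7-C1 rises to a double bond, C9-C3 rises to a double bond, and C1-C9 drops to a single bond. The varied group stands on C9, which has no bond to S2. C9 is next to C3, one of the two carbons that lose a bond to sulfur, and C1 separates it from C7, the other. The group itself keeps all its bonds. The products of each reaction are sulfur dioxide and an open-chain diene, with a terminal methylene at C3, a methyl on C7, and the C7-C1 double bond drawn trans.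

Either member's barrier starts from the reactant at its lowest located minimum; at 1.0 kcal/mol or less a gap counts as too close to call; the geometries come from B3LYP-D3(BJ)/def2-SVP for both kinds of energy, the harmonic frequencies from the same level; every barrier below is computed at B3LYP-D3(BJ)/def2-SVP in the gas phase; the free energies are for 298.15 K, each molecule taken as an ideal gas at 1 atm.

For the dimethoxymethyl member the barrier in electronic energy is 19.9 kcal/mol, for the acetoxymethyl member it is 16.2 kcal/mol; the acetoxymethyl member's is the lower by 3.7 kcal/mol.

In free energy one finds a barrier of 16.5 kcal/mol for the dimethoxymethyl member and of 15.0 kcal/mol for the acetoxymethyl member, a gap of 1.5 kcal/mol with the acetoxymethyl member as the lower.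

The dimethoxymethyl member's barrier moves by -3.4 kcal/mol from electronic energy to free energy, the acetoxymethyl member's by -1.2 kcal/mol; the acetoxymethyl member's barrier less the dimethoxymethyl member's makes a gap of -3.7 kcal/mol before the change and of -1.5 kcal/mol after, a move of 2.2 kcal/mol.

For the 397 pairs counted in this class, which 293 reactions make up, barriers move by 2.5 kcal/mol in the median, gaps by 0.4 kcal/mol, each taken without its sign; in eight of ten pairs the gap moves by 1.2 kcal/mol at most; of the 225 pairs whose gap is called in electronic energy, the order is kept in free energy by 179, turned round by none and too close to call for 46; this pair is one of those counted.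

If a further pair of this class is in question, the gap in electronic energy stands for the gap in free energy, give or take 1.2 kcal/mol in eight cases of ten; a barrier by itself moves by 2.5 kcal/mol in the median, at least twice as far as a gap (0.4 kcal/mol); these numbers are on the change of the kind of energy alone, not on how true the harmonic treatment is.

Worked on this pair: a move of 2.2 kcal/mol, beyond the 1.2 kcal/mol that eight of ten keep; and the order stands: the lower barrier is the acetoxymethyl member's in electronic energy and in free energy.

How often such an estimate holds was counted on some computed cases of the class; for further cases it may hold less often.

Outside that comparison, on the same geometries, the more reliable ωB97M-V/def2-TZVP gives electronic barriers of 32.4 kcal/mol for the dimethoxymethyl member and 30.7 kcal/mol for the acetoxymethyl member. In free energy, by the same corrections as above, they become 29.0 kcal/mol for the dimethoxymethyl member and 29.5 kcal/mol for the acetoxymethyl member, so there the two barriers are too close to rank.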